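`COC(OC)[C@H:7]1[N:5]=[C:2](OC)[CH2:6]1`

Two groups sit on the reacting carbons of the reactant: a methoxy group on C2 and, on C7, a dimethoxymethyl group, one carbon carrying two methoxy groups and a hydrogen. C7 also bears one hydrogen of its own and is drawn as a stereocentre. N5 lies between these two carbons and carries no substituent, and C6, the remaining ring atom, is a methylene carbon with two hydrogens. The labelled reaction is `COC(OC)[C@H:7]1[N:5]=[C:2](OC)[CH2:6]1>>COC(OC)/[CH:7]=[N:5]\[C:2](OC)=[CH2:6]`. The step drawn here, read from left to right, is a four-electron ring opening of a 1-azetine.

The reactant is a four-membered ring of three carbons and one nitrogen, with one double bond in the ring. Going round it as drawn, C2 is doubly bonded to N5, N5 is singly bonded to C7, C7 is singly bonded to C6, and C6 is singly bonded back to C2. The product has no ring. It is an open chain of the same four atoms, in the sequence C7, N5, C2, C6, with a double bond at each end of the chain and a single bond at its centre.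

C6-C7 breaks, and it is the one bond that is lost. No new bond forms: the other three ring bonds are all still present in the product, each with a different order. C6-C2 rises to a double bond, N5-C7 rises to a double bond, and C2-N5 drops to a single bond. Reactant and product contain the same atoms, and no hydrogen moves: C6 carries two in both structures and C7 carries one in both.

The substituents stay where they are. The methoxy group remains on C2, which is now singly bonded to N5 and doubly bonded to C6. The dimethoxymethyl group remains on C7, which in the product is a doubly bonded carbon and no stereocentre. C6 becomes a methylene end, attached to C2 alone among the heavy atoms.

At B3LYP-D3(BJ)/def2-SVP in the gas phase: electronic energies, counted from the minimum at the reactant end of the path; a bond's progress is the share made of its change in Wiberg bond order between the path's two ends. 39.4 kcal/mol is the barrier, +5.6 kcal/mol the reaction energy. At the saddle point C6-C7 measures 2.20 Å (bond order 0.52). The 284 steps of its class, computed alike, have a median of 46% for how far the breaking bond has come at the saddle point, and eight of ten lie between 44% and 50%; here it is 51%: this step lies at the upper edge of that span, within a point of its end. Up to a reaction energy of -6.2 kcal/mol, their median, these steps make up the more downhill half, with saddle points at a median of 45%; the other half at 47%: in this class the bonds have come less far at the saddle points of the more downhill steps; this step is of the less downhill half. Beside two other classes computed alike, from the most downhill on, each with its median reaction energy and the median of how far the bonds have come at its saddle points: 405 steps of the kind a 1,3-dipolar cycloaddition of a sulfine (a thiocarbonyl oxide) to an alkyne: -57.5 kcal/mol, 30%; 32 steps of the kind a cycloreversion of a primary ozonide to a carbonyl oxide and a carbonyl compound: -10.1 kcal/mol, 54%; this step's own class, 284 steps: -6.2 kcal/mol, 46%. On a next step of this step's class allow for 4 points to either side of the class's median: eight of ten or more of its steps lie within that; less far the more downhill that next step is. At the more reliable ωB97M-V/def2-TZVP the median reaction energy for the 1,3-dipolar cycloaddition of a sulfine to an alkyne would be about -50 kcal/mol in place of -57.5 kcal/mol.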